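On seeing `C/C=C(C(F)(F)F)/[CH:9]=[CH:3]\[CH:5]=[CH:7]/[CH3:4]>>C/C=C(\C(F)(F)F)[CH2:9]/[CH:3]=[CH:5]\[CH:7]=[CH2:4]`, the forecaster pictured a cyclic transition state with H4 shared between C4 and C9. As drawn, from left to right, this step is a [1,5]-sigmatropic hydrogen shift. The drawing fixes the bookkeeping: the H4-C4 bond breaks, the H4-C9 bond forms, and C9 ends up as a saturated carbon between the new diene and the alkene that bears the trifluoromethyl group.

What would a reader need before trusting any figure for the climb? The groups around C9 come into it first. The forecaster argued, mistakenly, that the trifluoromethyl group on the carbon next to C9 should make C9 a less willing acceptor of a hydrogen moving with partial hydridic character (the group withdraws electrons, which would, if anything, make C9 a more willing one). It thought the alkenyl substituent on C9 should also burden the compact cyclic transition state. The forecaster concluded that both effects should raise the barrier.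

And the geometry? The forecaster reasoned that the trifluoromethyl alkene would lose its conjugation with the rest of the chain, and that the step should be somewhat uphill. It reasoned that a transition state of this kind should be nearly symmetric, with both partial bonds to H4 stretched by similar amounts. A product a little less stable than the reactant should pull the transition state slightly toward the product. The forming bond to C9 should come out a touch shorter than the breaking bond to C4. The forecaster judged the difference small and the position central.

Now the calculation, question by question. Where do the two ends lie relative to each other? Energies are given in electronic energy at ωB97M-V/def2-TZVP//B3LYP-D3(BJ)/def2-SVP in the gas phase, unless something else is named, and a barrier is counted from the reactant at its lowest located minimum. Between them the calculation places a reaction energy of 2.3 kcal/mol in electronic energy between the separate, relaxed molecules of the two sides at ωB97M-V/def2-TZVP//B3LYP-D3(BJ)/def2-SVP in the gas phase. And how high is the pass? The climb comes out as a barrier in electronic energy above the reactant at its lowest located minimum at ωB97M-V/def2-TZVP//B3LYP-D3(BJ)/def2-SVP in the gas phase that comes to 40.2 kcal/mol. The blind forecast of 37.0 kcal/mol for the barrier in electronic energy above the reactant at its lowest located minimum at ωB97M-V/def2-TZVP//B3LYP-D3(BJ)/def2-SVP in the gas phase lies 3.2 kcal/mol under the calculated value.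

What sort of path leads over it? The transition state carries a single imaginary frequency of 1521i cm-1, and the path runs in one stage.

What has to be known next is where H4 stands at the top. Toward C4, the path runs from an H4-C4 distance of 1.10 Å at the reactant end of the path to an H4-C4 distance of 1.43 Å at the transition state. The forecast of 1.42 Å for H4-C4 is 0.01 Å shorter than the calculated value and counts as a hit. Toward C9, the same path ends at an H4-C9 distance of 1.10 Å at the product end of the path, and the optimised structure of the pass has an H4-C9 distance of 1.46 Å at the transition state. The forecast of 1.40 Å for H4-C9 is 0.06 Å shorter than the calculated value and counts as a hit.

Do distances tell the whole story? Bonding has to be asked about separately. The charges are IAO charges and the bond orders are of Wiberg's kind, in the IAO basis, at B3LYP-D3(BJ)/def2-SVP. For the two bonds to H4, the calculation shows a bond order of 0.44 for H4-C9 at the transition state and a bond order of 0.46 for H4-C4. The carbon chain has to reorganise as well: C4-C7 and C5-C3 are drawn double in the product, while C7-C5 and C3-C9 are drawn single there, the reverse of the reactant. The computed structure has a bond order of 1.42 for C4-C7 at the transition state and a bond order of 1.52 for C5-C3. Beside them stand a bond order of 1.40 for C7-C5 and a bond order of 1.30 for C3-C9.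

How far has each bond to H4 come? H4-C9 stands at 48% of its change in bond order, and H4-C4 stands at 52% of its change in bond order. Along the path H4-C4 and H4-C9 change together. On average the two forming and breaking bonds stand at 50% of their change in bond order at the transition state. Where, then, does the transition state stand between the two ends? The blind forecast that the transition state would be central holds: the transition state is central.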